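The step `c1(c2c(ccc1)cccn2)NC(c1c(OC[CH:4]=[CH2:9])[c:1]c(cc1)C)=O>>[C@H:4]1([CH2:9])COc2[c:1]1c(ccc2C(Nc1cccc2cccnc12)=O)C` makes one new bond, C4-C1, and no bond breaks as drawn. C9-C4 is a double bond in the reactant and becomes a single bond in the product. As drawn, the step is a closure of a five-membered ring by an aryl radical at an allyl group.

In the reactant, the radical centre C1 is a carbon of the benzene ring, flanked by the carbon bearing the methyl group and the carbon bearing the ether oxygen. That oxygen carries a methylene group, which is bonded to C4, the inner carbon of the alkene, and C9 is its terminal methylene. The amide group, with the quinoline ring on its nitrogen, stands on the ring carbon next to the oxygen-bearing one, on the side away from C1. The product has a new five-membered ring, fused to the benzene ring and containing the oxygen. The unpaired electron, drawn on C1 in the reactant, is drawn on C9 in the product, and C4 has become a stereocentre bearing C9.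

How close are C4 and C1 at the saddle point? How much has C9-C4 stretched there? How high does the barrier lie, and where does the step finish in energy?

The forming bond shows C4-C1 of length 2.33 Å in the transition state, against C4-C1 measuring 1.52 Å at the path's end. For the alkene bond, the optimised structures show C9-C4 of length 1.32 Å at the start of the path, C9-C4 measuring 1.34 Å at the transition state and C9-C4 measuring 1.48 Å at the path's end.

For the energies, numbers mean gas-phase free energy (298 K, 1 atm, low modes after Grimme), measured from the starting minimum. The geometries and energies rest on a neural network potential named OrbMol v2. The calculation gives this closure a barrier of 2.7 kcal/mol. The step comes out with a -33.9 kcal/mol reaction energy from one end of the path to the other. The path was traced from one starting conformer. The potential was fitted to ωB97M-V/def2-TZVPD.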